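The forecaster thought of a group transfer on seeing `C/[CH:6]=[NH+:7]\[C-:2](N)C#N.[CH4:9]>>C[CH:6]([NH:7][CH:2](N)C#N)[CH3:9]`. In that drawing, partner A is `C/[CH:6]=[NH+:7]\[C-:2](N)C#N`, which bears C2, C6 and N7, and partner B is `[CH4:9]`, which bears H9 and C9. The drawing settles which bonds are involved. C9-H9 breaks, C2-H9 and C6-C9 are new bonds, and C6-N7 drops to a single bond. C2 carries an amino group and a cyano group, and C6 carries a methyl group.

The forecaster reasoned that methane would be about the poorest partner for such a transfer. To the forecaster, its carbon-hydrogen bond was strong, unpolarized and not activated by any neighbouring group. It expected no radical or cationic stabilization for C9 at the transition state. The other partner should offer limited help too. The forecaster reasoned that the cyano group would spread the negative charge on C2 and lower the basicity of that carbon. It expected a reduced driving force for moving H9 onto C2. The forecaster concluded that partner A would have to distort strongly, and it guessed a figure for the barrier on those grounds. The forecaster argued that the difficulty of breaking the methane bond would put the transition state in the middle of the hydrogen transfer. It guessed one length for C2-H9 and one for C9-H9, and it concluded that the transition state would be central.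

Now to the calculated path. The path has a single stage, and its transition state has a single imaginary frequency of 1467i cm-1. The height of the climb comes next. Barriers are counted from the complex of the two partners; unless something else is named they are given in electronic energy, in the gas phase, at ωB97M-V/def2-TZVP//B3LYP-D3(BJ)/def2-SVP. Across the whole step the calculation arrives at a -37.4 kcal/mol reaction energy in electronic energy between the minima at the two ends of the path at ωB97M-V/def2-TZVP//B3LYP-D3(BJ)/def2-SVP in the gas phase. For the climb itself, on the geometries optimised at B3LYP-D3(BJ)/def2-SVP, the saddle point's and those of the minima on both sides, the barrier in electronic energy above the complex of the two partners in the gas phase comes to 45.2 kcal/mol at B3LYP-D3(BJ)/def2-SVP, 45.7 kcal/mol at M06-2X/def2-TZVP and 43.2 kcal/mol at ωB97M-V/def2-TZVP. The blind forecast of 47.0 kcal/mol for the barrier in electronic energy above the complex of the two partners at ωB97M-V/def2-TZVP//B3LYP-D3(BJ)/def2-SVP in the gas phase came out 3.8 kcal/mol too high.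

Take the breaking bond on the methane side. The path starts with C9-H9 measuring 1.10 Å at the reactant end of the path, and the transition state has C9-H9 measuring 1.45 Å at the transition state. The forecast of 1.38 Å for C9-H9 came out 0.07 Å too short, which counts as a hit.

Now the carbon that receives the hydrogen. The path ends with C2-H9 measuring 1.11 Å at the product end of the path, and the transition state has C2-H9 measuring 1.37 Å at the transition state. The forecast of 1.40 Å for C2-H9 came out 0.03 Å too long, which counts as a hit.

The new bond between the two carbons remains. The optimised transition state shows C6-C9 measuring 2.38 Å, and the path ends with C6-C9 measuring 1.53 Å at the product end of the path.

What moves in the imaginary mode? Of the stretching of the three forming and breaking bonds in the imaginary mode, C9-H9 makes up 53%, and of the stretching of the three forming and breaking bonds in the imaginary mode, C2-H9 makes up 46%. Of the stretching of the three forming and breaking bonds in the imaginary mode, C6-C9 makes up 1%.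

Next, the frontier orbitals of the two partners. The gap from the HOMO of partner A to the LUMO of partner B at B3LYP-D3(BJ)/def2-SVP, 6.9 eV, is smaller than the gap from the HOMO of partner B to the LUMO of partner A at B3LYP-D3(BJ)/def2-SVP, 9.6 eV. Then the charge that crosses between them. Bond orders are Wiberg bond orders in the IAO basis and charges are IAO charges, at B3LYP-D3(BJ)/def2-SVP. In the computed structure, partner A has given up 0.07 e of charge at the transition state, and partner B has taken up 0.07 e of charge at the transition state. The carbon under attack starts with a charge of -0.11 e on C6 at the reactant end of the path and stands at the transition state with a charge of 0.02 e on C6 at the transition state.

The last question is how far each bond has come at the transition state. The bond orders there are C2-H9 with a bond order of 0.48, C9-H9 with a bond order of 0.45 and C6-C9 with a bond order of 0.37. The link between carbon and nitrogen in partner A stands as C6-N7 with a bond order of 1.35. C2-H9 stands at 54% of its change in bond order, and C9-H9 stands at 54% of its change in bond order. For the carbon-carbon bond, C6-C9 stands at 36% of its change in bond order. Over all three, the three forming and breaking bonds have made 48% of their change in bond order on average, and the calculation reports a synchronicity of 0.88 at the transition state. The blind forecast that the transition state would be central holds: this is a central transition state.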